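The reaction as drawn is `CC(=O)OC[C:9](/[CH:4]=[N:5]/C)=[N+:1]=[N-:6]>>CC(=O)OC[c:9]1[cH:4][n:5](C)[n:6][n:1]1`. C9 carries the diazo unit through N1, with N6 at its terminal end. C9 also carries a methylene group bearing the ester group, and it is bonded to C4. C4 bears one hydrogen and is doubly bonded to N5, and N5 bears a methyl group. The product is a five-membered ring with three adjacent nitrogens.

The step drawn here, read from left to right, is a ring closure of an alpha-diazoimine to a 1,2,3-triazole.

The new bond is N5-N6, which joins the imine nitrogen to the terminal diazo nitrogen.

What should the closure cost? The forecaster reasoned that N5 would reach N6 through a cheap rotation about the C9-C4 bond. It judged that the methylene group on C9 would neither stabilize the diazo carbon strongly nor disturb the closure. The forecaster thought that the effects of the methyl group on N5 would roughly cancel. The charge separation of the diazo unit should pass smoothly into the ring, and that smooth passage should ease the closure.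

What should the closure release? The forecaster reasoned that a new nitrogen-nitrogen sigma bond and an aromatic ring would be the source of the energy set free. It expected the delocalization of the open-chain diazo group to temper that release somewhat.

How high is the climb to the saddle point? Energies are given in electronic energy at ωB97M-V/def2-TZVP//B3LYP-D3(BJ)/def2-SVP in the gas phase, unless something else is named, and a barrier is counted from the reactant at its lowest located minimum. The calculation finds a barrier of 8.5 kcal/mol in electronic energy above the reactant at its lowest located minimum at ωB97M-V/def2-TZVP//B3LYP-D3(BJ)/def2-SVP in the gas phase. The blind forecast of 13.0 kcal/mol for the barrier in electronic energy above the reactant at its lowest located minimum at ωB97M-V/def2-TZVP//B3LYP-D3(BJ)/def2-SVP in the gas phase came out 4.5 kcal/mol too high.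

From where is that climb counted? A second starting point gives a barrier of 8.2 kcal/mol in electronic energy above the minimum at the reactant end of the path at ωB97M-V/def2-TZVP//B3LYP-D3(BJ)/def2-SVP in the gas phase.

What do other levels give for the same structures? Keeping the structures of the saddle point and of the minima on both sides as B3LYP-D3(BJ)/def2-SVP gave them, the barrier in electronic energy above the reactant at its lowest located minimum in the gas phase is 7.3 kcal/mol at B3LYP-D3(BJ)/def2-SVP, 11.2 kcal/mol at M06-2X/def2-TZVP, 7.5 kcal/mol at PBE0-D3(BJ)/def2-SVP, 8.2 kcal/mol at PBE0-D3(BJ)/def2-TZVP and 8.5 kcal/mol at ωB97M-V/def2-TZVP. Each shift can then be read against the level that supplied the geometries. In electronic energy in the gas phase, the change from B3LYP-D3(BJ)/def2-SVP to M06-2X/def2-TZVP//B3LYP-D3(BJ)/def2-SVP raises the barrier, counted from the reactant at its lowest located minimum, by 3.8 kcal/mol. In electronic energy in the gas phase, the change from B3LYP-D3(BJ)/def2-SVP to PBE0-D3(BJ)/def2-SVP//B3LYP-D3(BJ)/def2-SVP moves the barrier, counted from the reactant at its lowest located minimum, by 0.2 kcal/mol, which counts as about the same, and in electronic energy in the gas phase, the change from B3LYP-D3(BJ)/def2-SVP to PBE0-D3(BJ)/def2-TZVP//B3LYP-D3(BJ)/def2-SVP moves the barrier, counted from the reactant at its lowest located minimum, by 0.8 kcal/mol, which counts as about the same.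

The medium comes next. Going from the gas phase to a conductor-like polarizable continuum model of acetonitrile at B3LYP-D3(BJ)/def2-SVP, in electronic energy, moves the barrier, counted from the reactant at its lowest located minimum, by 0.9 kcal/mol, which counts as about the same, and going from the gas phase to the SMD (solvation model based on density) continuum model of acetonitrile at B3LYP-D3(BJ)/def2-SVP, in electronic energy, moves the barrier, counted from the reactant at its lowest located minimum, by 0.7 kcal/mol, which counts as about the same. Going from the gas phase to a conductor-like polarizable continuum model of toluene at B3LYP-D3(BJ)/def2-SVP, in electronic energy, moves the barrier, counted from the reactant at its lowest located minimum, by 0.5 kcal/mol, which counts as about the same, and going from the gas phase to the SMD (solvation model based on density) continuum model of toluene at B3LYP-D3(BJ)/def2-SVP, in electronic energy, moves the barrier, counted from the reactant at its lowest located minimum, by 0.1 kcal/mol, which counts as about the same.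

Where does the step lead? The step shows a reaction energy of -24.2 kcal/mol in electronic energy between the minima at the two ends of the path at B3LYP-D3(BJ)/def2-SVP in the gas phase. It has a reaction energy of -28.2 kcal/mol in electronic energy between the minima at the two ends of the path at ωB97M-V/def2-TZVP//B3LYP-D3(BJ)/def2-SVP in the gas phase. It also has a reaction energy of -27.9 kcal/mol in electronic energy between the separate, relaxed molecules of the two sides at ωB97M-V/def2-TZVP//B3LYP-D3(BJ)/def2-SVP in the gas phase. The blind forecast of -38.0 kcal/mol for the reaction energy in electronic energy between the separate, relaxed molecules of the two sides at ωB97M-V/def2-TZVP//B3LYP-D3(BJ)/def2-SVP in the gas phase came out 10.1 kcal/mol too low.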